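The question is how high the barrier of the step `O=C1CC[CH:2]=[C:8]1Br.N#Cc1ccc([C:3](=[O:4])[O:1][OH:5])cc1>>O=C1CC[C@@H:2]2[C@@:8]1(Br)[O:5]2.N#Cc1ccc([C:3]([OH:4])=[O:1])cc1` stands, how long the changing bonds are at its transition state, and where on the path that transition state lies. The forecaster thought the double bond between C2 and C8 a poor nucleophile, since the ring ketone and the bromine on C8 should pull electron density out of it. It reasoned that this should push the barrier up. It also reasoned that the cyano group on the benzene ring of the reagent would make O5 more electrophilic and would recover part of that penalty. The forecaster concluded that these two effects would balance at one figure for the barrier. The forecaster reasoned that the attack on the two carbons would be uneven. C8 carries the bromine and is joined to the carbonyl carbon. The forecaster expected C8-O5 to stay the longer of the two forming carbon-oxygen bonds on that account, and it expected O5-O1 to be stretched as well. The forecaster concluded that the geometry would sit near the middle of the path, which would make the transition state central.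

Now the step itself. The step drawn here, read from left to right, is an epoxidation of an alkene by a peracid (the Prilezhaev reaction). Partner A is `O=C1CC[CH:2]=[C:8]1Br`, which bears C2 and C8, and partner B is `N#Cc1ccc([C:3](=[O:4])[O:1][OH:5])cc1`, which bears O1, C3, O4, O5 and H5. Read off the drawing, C2-O5, C8-O5 and H5-O4 form, while O5-H5 and O5-O1 break. On the same drawing, C2-C8 drops to a single bond, C3-O4 drops to a single bond and O1-C3 rises to a double bond.

Take the forming bond at C8 to begin with. The optimised saddle point has C8-O5 at 2.25 Å at the transition state. The forecast of 2.15 Å for C8-O5 turned out 0.10 Å too short, which counts as a hit. The bond at C2 belongs beside it, and C2-O5 at the transition state, 1.89 Å, is shorter than C8-O5, 2.25 Å. The oxygen-oxygen bond stands at O5-O1 at 1.43 Å at the reactant end of the path and then at O5-O1 at 1.83 Å at the transition state. The forecast of 1.85 Å for O5-O1 turned out 0.02 Å too long, which counts as a hit. H5 travels between O5 and O4 in this step, and H5-O4 at the transition state, 1.63 Å, is longer than O5-H5, 1.01 Å.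

Energies come next. Here the level is PBE0-D3(BJ)/def2-SVP//B3LYP-D3(BJ)/def2-SVP in the gas phase, energies are told in electronic energy and a barrier is measured from the complex of the two partners, save where something else is named. The whole step carries a -50.8 kcal/mol reaction energy at PBE0-D3(BJ)/def2-SVP//B3LYP-D3(BJ)/def2-SVP in the gas phase, in electronic energy, between the minima at the two ends of the path. Reaching the saddle point means distorting both partners, and the electronic distortion energy of partner A at B3LYP-D3(BJ)/def2-SVP in the gas phase, 3.5 kcal/mol, is smaller than that of partner B, 26.1 kcal/mol. The attraction between them at that point is an electronic interaction energy of -16.9 kcal/mol between the two distorted partners at the transition state at B3LYP-D3(BJ)/def2-SVP in the gas phase. The calculation then arrives at a barrier of 27.3 kcal/mol at PBE0-D3(BJ)/def2-SVP//B3LYP-D3(BJ)/def2-SVP in the gas phase, in electronic energy, above the complex of the two partners. The blind forecast of 22.0 kcal/mol for the barrier in electronic energy above the complex of the two partners at PBE0-D3(BJ)/def2-SVP//B3LYP-D3(BJ)/def2-SVP in the gas phase turned out 5.3 kcal/mol too low.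

Last comes the look of the transition state. By bond order is meant the Wiberg bond order in the IAO basis, by charge the IAO charge, at B3LYP-D3(BJ)/def2-SVP. On the orbitals, the gap from the HOMO of partner A to the LUMO of partner B at B3LYP-D3(BJ)/def2-SVP, 4.2 eV, is smaller than the gap from the HOMO of partner B to the LUMO of partner A at B3LYP-D3(BJ)/def2-SVP, 6.1 eV. Partner A has given up 0.30 e of charge at the transition state, and partner B has taken up 0.30 e of charge at the transition state. In bond order, the bond order of C8-O5 at the transition state, 0.21, is smaller than that of C2-O5, 0.40, and the bond order of O5-H5 at the transition state, 0.70, is larger than that of O5-O1, 0.51. At the two carbons, C2-O5 has made 46% of its change in bond order at the transition state, and C8-O5 has made 23% of its change in bond order. On the oxygen-oxygen side, O5-O1 has made 48% of its change in bond order. For the hydrogen, H5-O4 has made 10% of its change in bond order, and O5-H5 has made 10% of its change in bond order. On average the several forming and breaking bonds stand at 27% of their change in bond order. In the computed course of the step, along the path the bonds change in one stage, and along the path O5-O1 and C2-O5 change together. The spread among the bonds comes out as a synchronicity of 0.64 at the transition state. The blind forecast that the transition state would be central does not hold: this is an early transition state.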